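In `Fc1ccccc1[C:3]#[CH:2].C1CO[BH:6]O1>>Fc1ccccc1[C:3](=[CH2:2])[B:6]1OCCO1`, C3 carries a benzene ring with a fluorine on the neighbouring ring carbon, C2 carries a single hydrogen, and B6 holds H6 and two oxygens. Those two oxygens are joined by a two-carbon bridge, so boron stands in a five-membered ring.

The step drawn here, read from left to right, is a hydroboration of an alkyne by a free monomeric borane, boron and hydrogen adding to one side over four centres.

Two bonds form, C3-B6 and C2-H6, and B6-H6 breaks. C3-C2 is drawn triple on the left and double on the right. Boron ends on C3, the carbon that bears the ring, and H6 ends on C2.

The saddle point of this step and the minima on both sides were optimised at B3LYP-D3(BJ)/def2-SVP. Every other level in this text is a single point on those geometries. So three questions stand open for each level: what barrier, what reaction energy, and what shift against the geometry's own level?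

How high is the barrier at the geometry's own level? The setting, unless another is named: electronic energy, B3LYP-D3(BJ)/def2-SVP, the gas phase, with a barrier measured from the separated molecules. The calculation gives a barrier of 30.3 kcal/mol at B3LYP-D3(BJ)/def2-SVP in the gas phase, in electronic energy, above the separated molecules. And what separates the two sides of the step? Between them stands a reaction energy of -51.9 kcal/mol at B3LYP-D3(BJ)/def2-SVP in the gas phase, in electronic energy, between the separate, relaxed molecules of the two sides.

What comes out at B3LYP/6-31G(d), the level whose name opens like that of the geometry? On those geometries, the calculation yields a barrier of 39.2 kcal/mol at B3LYP/6-31G(d)//B3LYP-D3(BJ)/def2-SVP in the gas phase, in electronic energy, above the separated molecules. Measured against the starting level, from B3LYP-D3(BJ)/def2-SVP to B3LYP/6-31G(d)//B3LYP-D3(BJ)/def2-SVP the barrier, counted from the separated molecules, rises by 8.9 kcal/mol; both barriers are in electronic energy in the gas phase. For the two sides, the figure is a reaction energy of -46.3 kcal/mol at B3LYP/6-31G(d)//B3LYP-D3(BJ)/def2-SVP in the gas phase, in electronic energy, between the separate, relaxed molecules of the two sides.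

Three levels remain, and their names share one basis set. What does PBE0-D3(BJ)/def2-TZVP make of the step? On the same geometries, the step has a barrier of 29.0 kcal/mol at PBE0-D3(BJ)/def2-TZVP//B3LYP-D3(BJ)/def2-SVP in the gas phase, in electronic energy, above the separated molecules. From B3LYP-D3(BJ)/def2-SVP to PBE0-D3(BJ)/def2-TZVP//B3LYP-D3(BJ)/def2-SVP the barrier, counted from the separated molecules, falls by 1.3 kcal/mol; both barriers are in electronic energy in the gas phase. Across the step stands a reaction energy of -51.4 kcal/mol at PBE0-D3(BJ)/def2-TZVP//B3LYP-D3(BJ)/def2-SVP in the gas phase, in electronic energy, between the separate, relaxed molecules of the two sides.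

What of M06-2X/def2-TZVP? For the climb, the calculation has a barrier of 34.4 kcal/mol at M06-2X/def2-TZVP//B3LYP-D3(BJ)/def2-SVP in the gas phase, in electronic energy, above the separated molecules. From B3LYP-D3(BJ)/def2-SVP to M06-2X/def2-TZVP//B3LYP-D3(BJ)/def2-SVP the barrier, counted from the separated molecules, rises by 4.1 kcal/mol; both barriers are in electronic energy in the gas phase. The two sides are separated by a reaction energy of -46.3 kcal/mol at M06-2X/def2-TZVP//B3LYP-D3(BJ)/def2-SVP in the gas phase, in electronic energy, between the separate, relaxed molecules of the two sides.

And the last name, ωB97M-V/def2-TZVP? On those geometries, the climb comes out as a barrier of 33.6 kcal/mol at ωB97M-V/def2-TZVP//B3LYP-D3(BJ)/def2-SVP in the gas phase, in electronic energy, above the separated molecules. From B3LYP-D3(BJ)/def2-SVP to ωB97M-V/def2-TZVP//B3LYP-D3(BJ)/def2-SVP the barrier, counted from the separated molecules, rises by 3.3 kcal/mol; both barriers are in electronic energy in the gas phase. For the two sides, the same geometries yield a reaction energy of -48.8 kcal/mol at ωB97M-V/def2-TZVP//B3LYP-D3(BJ)/def2-SVP in the gas phase, in electronic energy, between the separate, relaxed molecules of the two sides.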